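The forecaster thought at once of a conjugated chain of four carbons folding up into two fused three-membered rings. The starting material is `C=C(O)C(C)=C(N)N` and the product is `C[C@]12CC1(O)C2(N)N`. With labels the step is `C[C:6]([C:7](O)=[CH2:8])=[C:3](N)N>>C[C@:6]12[CH2:8][C:7]1(O)[C:3]2(N)N`.

What do the drawn structures demand? C3 bears two amino groups, C7 bears a hydroxyl group, C6 bears a methyl group, and C8 is a plain methylene end. C3-C7 forms and C6-C8 forms. C3-C6 drops to a single bond, and C7-C8 drops to a single bond. The four reacting atoms make up a ring of four in the transition state.

How high should the climb be? The forecaster reasoned, mistakenly, that a thermal closure of this kind would get no help from orbital symmetry, when in fact a conrotatory closure is symmetry-allowed. It reasoned that the bicyclic skeleton would be costly to build, so the barrier should be high.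

Where on the path should the saddle point lie? The forecaster expected a reaction that runs against the energy, and it expected a transition state lying toward the product, with both new bonds already developed.

What of the two new bonds? The forecaster mistook C3 for the nucleophilic carbon of the enamine unit, which is really C6, and so argued that joining the two carbons that carry heteroatoms would let the amino-bearing carbon give electrons to the enol carbon. On that mistaken premise it held that any separation of charge would be stabilised at both ends (probably wrong too, as amino and hydroxyl groups give resonance support only to a positive end), so the bond between C3 and C7 should be the more developed and the shorter of the two. The forecaster thought that the link between the methyl-bearing carbon and the methylene end would enjoy no such support, so it should be the longer one at the saddle point.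

Now the geometry of the calculated saddle point. The calculation finds a single imaginary frequency of 483i cm-1, and it places C3-C7 at 1.69 Å and C6-C8 at 2.15 Å at the transition state. For reference, the finished product has C3-C7 at 1.50 Å at the product end of the path and C6-C8 at 1.50 Å.

How much bonding is there at that point? A word on definitions is needed here: the bond orders are of Wiberg's kind, in the IAO basis and the charges are IAO charges, at B3LYP-D3(BJ)/def2-SVP. The calculation gives C3-C7 with a bond order of 0.65 at the transition state and C6-C8 with a bond order of 0.56. For the other two bonds of the ring it gives C3-C6 with a bond order of 1.10 and C7-C8 with a bond order of 1.24. By the calculation, the two forming bonds have made 64% of their change in bond order on average. It also gives a synchronicity of 0.88 at the transition state, and along the path the bonds change in one stage.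

Does charge build up on the heteroatom-bearing carbons? In the starting minimum the calculation gives C3 with a charge of 0.24 e at the reactant end of the path and C7 with a charge of 0.22 e. At the saddle point it gives C3 with a charge of 0.20 e at the transition state and C7 with a charge of 0.19 e.

Then the energies, with their convention stated once: energies are given in electronic energy at ωB97M-V/def2-TZVP//B3LYP-D3(BJ)/def2-SVP in the gas phase, unless something else is named, and a barrier is counted from the minimum at the reactant end of the path. The calculation gives a barrier of 81.9 kcal/mol in electronic energy above the minimum at the reactant end of the path at ωB97M-V/def2-TZVP//B3LYP-D3(BJ)/def2-SVP in the gas phase. For the whole step it gives a reaction energy of 36.7 kcal/mol in electronic energy between the minima at the two ends of the path at ωB97M-V/def2-TZVP//B3LYP-D3(BJ)/def2-SVP in the gas phase.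

What became of the guesses, item by item? On the height of the climb, the blind forecast of 44.0 kcal/mol for the barrier in electronic energy above the minimum at the reactant end of the path at ωB97M-V/def2-TZVP//B3LYP-D3(BJ)/def2-SVP in the gas phase came out 37.9 kcal/mol too low. On the place of the saddle point, the blind forecast that the transition state would be late holds: the saddle point is late. On the bond between the two heteroatom-bearing carbons, the blind forecast of 2.05 Å for C3-C7 at the transition state came out 0.36 Å too long. On the bond to the methylene end, the forecast of 2.30 Å for C6-C8 came out 0.15 Å too long, which counts as a hit.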